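In `Fc1ccc([C:2]#[N+:8][O-:4])cc1` the carbon C2 carries a para-fluorophenyl ring and is bonded to N8, which bears O4; N8 has a formal positive charge and O4 a formal negative one. The second molecule, `C[C:1]#[CH:9]`, holds the triple bond C1-C9, with a methyl group on C1 and a hydrogen on C9. The product is `C[c:1]1[c:2](-c2ccc(F)cc2)[n:8][o:4][cH:9]1`, where the new bonds C2-C1 and O4-C9 close a ring of five atoms. In that ring the methyl-bearing C1 stands next to the aryl-bearing C2, and C9 stands next to O4.

The step drawn here, read from left to right, is a 1,3-dipolar cycloaddition of a nitrile oxide to an alkyne.

How high should the climb be? The forecaster reasoned that this orientation would put the aryl group and the methyl group next to each other. It expected a somewhat higher barrier for that reason than for the opposite orientation, but it pictured one still in the range of nitrile oxides with simple alkynes. It also thought that conjugation of the aryl ring with the dipole would nudge the barrier upward a little.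

How much energy should the step release? The forecaster expected a strongly exothermic step because the alkyne would give the ring directly. It also thought that the aryl and methyl groups would add a little conjugation to the product.

What does the saddle point cost? The level is ωB97M-V/def2-TZVP//B3LYP-D3(BJ)/def2-SVP in the gas phase, the energies are given in electronic energy and a barrier is counted from the separated molecules, unless something else is named. The calculation places the climb at a barrier that comes to 16.6 kcal/mol in electronic energy above the separated molecules at ωB97M-V/def2-TZVP//B3LYP-D3(BJ)/def2-SVP in the gas phase. The blind forecast of 15.0 kcal/mol for the barrier in electronic energy above the separated molecules at ωB97M-V/def2-TZVP//B3LYP-D3(BJ)/def2-SVP in the gas phase was 1.6 kcal/mol too low, which counts as a hit.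

What happens when the kind of energy changes? Next in line comes a barrier that comes to 17.5 kcal/mol in electronic energy with zero-point energy above the separated molecules at ωB97M-V/def2-TZVP//B3LYP-D3(BJ)/def2-SVP in the gas phase. The next kind has a barrier that comes to 17.0 kcal/mol in enthalpy above the separated molecules at ωB97M-V/def2-TZVP//B3LYP-D3(BJ)/def2-SVP in the gas phase. Then stands a barrier that comes to 27.5 kcal/mol in free energy (harmonic, 1 atm) above the separated molecules at ωB97M-V/def2-TZVP//B3LYP-D3(BJ)/def2-SVP in the gas phase.

The treatment of low modes after Grimme gives each vibration an entropy between that of a harmonic oscillator and that of a free rotor, closer to the rotor the softer the vibration, while zero-point energy and enthalpy stay harmonic. With that treatment the calculation arrives at a barrier that comes to 28.4 kcal/mol in free energy (low modes after Grimme, 1 atm) above the separated molecules at ωB97M-V/def2-TZVP//B3LYP-D3(BJ)/def2-SVP in the gas phase. The standard state comes last, with a barrier that comes to 25.7 kcal/mol in free energy (harmonic, 1 M) above the separated molecules at ωB97M-V/def2-TZVP//B3LYP-D3(BJ)/def2-SVP in the gas phase and a barrier that comes to 26.5 kcal/mol in free energy (low modes after Grimme, 1 M) above the separated molecules at ωB97M-V/def2-TZVP//B3LYP-D3(BJ)/def2-SVP in the gas phase.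

From where is the climb counted? Each of these values starts from the separated molecules. The two partners also sit together in a complex at the reactant end of the path. From that minimum the calculation reaches a barrier that comes to 20.8 kcal/mol in electronic energy above the complex of the two partners at ωB97M-V/def2-TZVP//B3LYP-D3(BJ)/def2-SVP in the gas phase. Beside it stand a barrier that comes to 23.2 kcal/mol in free energy (harmonic, 1 atm) above the complex of the two partners at ωB97M-V/def2-TZVP//B3LYP-D3(BJ)/def2-SVP in the gas phase and a barrier that comes to 22.2 kcal/mol in free energy (low modes after Grimme, 1 atm) above the complex of the two partners at ωB97M-V/def2-TZVP//B3LYP-D3(BJ)/def2-SVP in the gas phase.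

How far apart do the two zeros lie? Counted from the complex of the two partners the barrier in electronic energy at B3LYP-D3(BJ)/def2-SVP in the gas phase is 5.4 kcal/mol higher than counted from the separated molecules. One caution: in a basis of this size each partner borrows the other's basis functions once the two are close, which lowers the complex and the transition state by a few kcal/mol against the separated molecules (basis-set superposition).

Where does the step lead? The calculation arrives at a reaction energy of -81.4 kcal/mol in electronic energy between the separate, relaxed molecules of the two sides at ωB97M-V/def2-TZVP//B3LYP-D3(BJ)/def2-SVP in the gas phase. The blind forecast of -70.0 kcal/mol for the reaction energy in electronic energy between the separate, relaxed molecules of the two sides at ωB97M-V/def2-TZVP//B3LYP-D3(BJ)/def2-SVP in the gas phase was 11.4 kcal/mol too high. The path has a reaction energy of -77.3 kcal/mol in electronic energy between the minima at the two ends of the path at ωB97M-V/def2-TZVP//B3LYP-D3(BJ)/def2-SVP in the gas phase. A second level has a reaction energy of -72.7 kcal/mol in electronic energy between the minima at the two ends of the path at B3LYP-D3(BJ)/def2-SVP in the gas phase.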